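`O=[c:8]1[nH][cH:2][c:1](O)[n:9]1O`

The bonds of this step change within a ring of four atoms at the saddle point: C8, C2, C1 and N9. The reactant `O=[c:8]1[nH][cH:2][c:1](O)[n:9]1O` is a five-membered ring in which N9, the nitrogen that carries a hydroxyl group, is bonded both to the carbonyl carbon C8 and to the hydroxyl-bearing carbon C1. C2, the ring carbon with a hydrogen, lies between C1 and the ring nitrogen that carries a hydrogen. In the product `O=[C:8]1N[CH:2]1/[C:1](O)=[N:9]/O`, C8-C2 is a new bond and N9-C8 is lost. C8, C2 and the nitrogen between them are thus left as a three-membered ring, and C1 hangs from C2 as a side chain. In the same step C1-C2 drops to a single bond, while N9-C1 rises to a double bond. The whole change reads `O=[c:8]1[nH][cH:2][c:1](O)[n:9]1O>>O=[C:8]1N[CH:2]1/[C:1](O)=[N:9]/O`.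

The saddle point and the minima on both sides of it were optimised at B3LYP-D3(BJ)/def2-SVP in the gas phase; the two other levels considered are single points on those structures. Two questions are open for this case. How high is the barrier at the level of the geometries? By how much does the number move when the energy is taken at each of the other two levels?

As to convention, what follows is electronic energy at B3LYP-D3(BJ)/def2-SVP in the gas phase wherever nothing else is named, with each barrier counted from the minimum at the reactant end of the path. For the barriers, the calculation gives this result: keeping the structures of the saddle point and of the minima on both sides as B3LYP-D3(BJ)/def2-SVP gave them, the barrier in electronic energy above the minimum at the reactant end of the path in the gas phase is 63.8 kcal/mol at B3LYP-D3(BJ)/def2-SVP, 63.4 kcal/mol at B3LYP/def2-SVP and 67.1 kcal/mol at M06-2X/def2-TZVP.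

The reaction energies are taken in the same order of levels. The calculation gives a reaction energy of 31.5 kcal/mol in electronic energy between the minima at the two ends of the path at B3LYP-D3(BJ)/def2-SVP in the gas phase. Next comes a reaction energy of 30.8 kcal/mol in electronic energy between the minima at the two ends of the path at B3LYP/def2-SVP//B3LYP-D3(BJ)/def2-SVP in the gas phase. The third value is a reaction energy of 28.4 kcal/mol in electronic energy between the minima at the two ends of the path at M06-2X/def2-TZVP//B3LYP-D3(BJ)/def2-SVP in the gas phase.

There remain the shifts of the barrier against the level of the geometries. For the level that keeps the basis set, set against B3LYP-D3(BJ)/def2-SVP, B3LYP/def2-SVP//B3LYP-D3(BJ)/def2-SVP moves the barrier, counted from the minimum at the reactant end of the path, by 0.3 kcal/mol, which counts as about the same, both in electronic energy in the gas phase. For the remaining level, set against B3LYP-D3(BJ)/def2-SVP, M06-2X/def2-TZVP//B3LYP-D3(BJ)/def2-SVP raises the barrier, counted from the minimum at the reactant end of the path, by 3.3 kcal/mol, both in electronic energy in the gas phase.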